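What could the forecaster see? The structures, the bonds that change, the level and the medium. What could it not see? Any number of the calculation. I begin from the same drawing: `c1(cc(/C=C/c2sccc2)cc([c:5]1[O-:3])OC)C.c1c(ccc(c1)F)[CH2:4][Br:6]>>c1(cc([c:5](c(OC)c1)[O:3][CH2:4]c1ccc(F)cc1)C)/C=C/c1sccc1.[Br-:6]`. The change drawn is an SN2 attack on an alkyl halide by an aryloxide. I call the anion the substrate and the other reactant the fluorobenzyl bromide. O3 carries the negative charge and is bonded to ring carbon C5. C4 is a methylene carbon that bears Br6 and the fluorinated ring. The O3-C4 bond forms. The C4-Br6 bond breaks.

Now the forecaster's reasoning. The forecaster reasoned that O3 would attack C4 from the side opposite bromine. The forecaster thought the charge on O3 would spread into the ring and along the para arm, and that this would reduce the push of the oxygen. The forecaster judged that the ring at C4 would activate that carbon at the transition state, and that bromide would be a good leaving group. The forecaster argued that the barrier should contain an electronic cost and a further penalty for tightening the two partners into an ordered arrangement. It guessed one figure for that barrier. The forecaster expected C4-Br6 to be stretched at the transition state and O3-C4 to be long there, and it guessed a length for each.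

I turn to the calculation. Both geometries and energies are those of a neural network potential, OrbMol v2. The zero is the two partners' complex, with gas-phase free energy (1 atm, 298 K, Grimme's treatment of low modes), except where stated. How high is the step? The climb comes out as a 12.4 kcal/mol barrier. The blind forecast of 11.0 kcal/mol for the barrier ended up 1.4 kcal/mol too low. The path began from one initial conformer.

What does the saddle point look like? I begin at C4, where the calculation yields O3-C4-Br6 at 165° at the saddle. Next I need bond orders. Wiberg bond orders and charges were taken from GFN2-xTB. For the two drawn changes, the saddle point shows a bond order of 0.27 for O3-C4 in the transition state and a bond order of 0.47 for C4-Br6. The ring carbon's bond to oxygen counts too: I note a bond order of 1.35 for C5-O3. Where has the charge gone? The substrate has given up charge at the saddle point, and the fluorobenzyl bromide has taken up charge at the saddle point.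

Distances now. I lay O3-C4 measuring 1.45 Å at the end of the path beside an O3-C4 length of 2.09 Å at the saddle point. The guess of 2.06 Å for O3-C4 ended up 0.03 Å too short. The bond that breaks gives me C4-Br6 measuring 1.97 Å at the reactant end of the path and C4-Br6 measuring 2.47 Å at the transition state. The guess of 2.33 Å for C4-Br6 turned out 0.14 Å too short. The potential was fitted to ωB97M-V with def2-TZVPD.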